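`O=[c:7]1[o:1][n:3][c:5](-[c:2]2ccc(Br)s2)[o:4]1`

The five-membered ring of the reactant is built from C7, O1, N3, C5 and O4. C7 carries a carbonyl oxygen and stands between the two ring oxygens O1 and O4. O1 is bonded to N3, N3 is double-bonded to C5, and C5 bears the bromothiophene ring through its carbon C2. The bromine stands on the other carbon next to the ring sulfur.

The step as drawn is `O=[c:7]1[o:1][n:3][c:5](-[c:2]2ccc(Br)s2)[o:4]1>>O=[C:7]=[O:1].Brc1cc[c:2]([N:3]=[C:5]=[O:4])s1`. The step drawn here, read from left to right, is a loss of carbon dioxide from a dioxazolone to an isocyanate (the Lossen type).

Reading the two sides atom by atom, C2-N3 forms, and C2-C5, N3-O1 and C7-O4 break. The thiophene ring thus moves from C5 to N3. O1-C7 rises to a double bond, and C7 leaves with O1 and its carbonyl oxygen as carbon dioxide. C5-O4 rises to a double bond, and N3, C5 and O4 end up as the isocyanate group on C2.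

How high is the saddle point that joins the two sides, and how much energy lies between them? How far does the barrier differ from one level of theory to another for this one saddle point?

The saddle point and the minima on both sides were optimised at B3LYP-D3(BJ)/def2-SVP, and each further level below is a single point on those structures. The level is B3LYP-D3(BJ)/def2-SVP in the gas phase, the energies are given in electronic energy and a barrier is counted from the reactant at its lowest located minimum, unless something else is named. The optimisation itself yields a barrier that comes to 40.6 kcal/mol in electronic energy above the reactant at its lowest located minimum at B3LYP-D3(BJ)/def2-SVP in the gas phase. For the two sides of the equation, the calculation arrives at a reaction energy that comes to -39.5 kcal/mol in electronic energy between the separate, relaxed molecules of the two sides at B3LYP-D3(BJ)/def2-SVP in the gas phase.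

The first single point gives a barrier that comes to 48.8 kcal/mol in electronic energy above the reactant at its lowest located minimum at M06-2X/def2-TZVP//B3LYP-D3(BJ)/def2-SVP in the gas phase. Its counterpart for the two sides of the equation is a reaction energy that comes to -37.7 kcal/mol in electronic energy between the separate, relaxed molecules of the two sides at M06-2X/def2-TZVP//B3LYP-D3(BJ)/def2-SVP in the gas phase. Set against B3LYP-D3(BJ)/def2-SVP, M06-2X/def2-TZVP//B3LYP-D3(BJ)/def2-SVP raises the barrier, counted from the reactant at its lowest located minimum, by 8.2 kcal/mol; both barriers are in electronic energy in the gas phase.

The next level keeps that basis set and swaps the functional. Here the calculation has a barrier that comes to 44.1 kcal/mol in electronic energy above the reactant at its lowest located minimum at ωB97M-V/def2-TZVP//B3LYP-D3(BJ)/def2-SVP in the gas phase. The two sides come out with a reaction energy that comes to -36.0 kcal/mol in electronic energy between the separate, relaxed molecules of the two sides at ωB97M-V/def2-TZVP//B3LYP-D3(BJ)/def2-SVP in the gas phase. Set against B3LYP-D3(BJ)/def2-SVP, ωB97M-V/def2-TZVP//B3LYP-D3(BJ)/def2-SVP raises the barrier, counted from the reactant at its lowest located minimum, by 3.5 kcal/mol; both barriers are in electronic energy in the gas phase.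

The last level pairs a functional of the same family with the basis set of the optimisation. Its single point delivers a barrier that comes to 48.2 kcal/mol in electronic energy above the reactant at its lowest located minimum at ωB97X-D/def2-SVP//B3LYP-D3(BJ)/def2-SVP in the gas phase. For the two sides it delivers a reaction energy that comes to -38.6 kcal/mol in electronic energy between the separate, relaxed molecules of the two sides at ωB97X-D/def2-SVP//B3LYP-D3(BJ)/def2-SVP in the gas phase. Set against B3LYP-D3(BJ)/def2-SVP, ωB97X-D/def2-SVP//B3LYP-D3(BJ)/def2-SVP raises the barrier, counted from the reactant at its lowest located minimum, by 7.6 kcal/mol; both barriers are in electronic energy in the gas phase.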